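If `C#[N+][CH2-]` meets `C=C(CO)C(=O)OC`, which way round does the new ring close?

Let us go through it slowly. Both paths start from the same two molecules, `[CH:7]#[N+:2][CH2-:5]` and `COC(=O)[C:9](CO)=[CH2:4]`, and they differ only in which end joins which. The smaller molecule has a carbon on each side of N2: C7, the carbon triple-bonded to N2, and C5, the methylene carbon with the formal negative charge. The other molecule brings a carbon-carbon double bond. C4 is its methylene end, and C9 is the carbon that bears the ester group and the hydroxymethyl group. Those two groups stay on C9 on either path.

Now the fork. On path 1, C7-C4 and C5-C9 form: `[CH:7]#[N+:2][CH2-:5].COC(=O)[C:9](CO)=[CH2:4]>>COC(=O)[C@@:9]1(CO)[CH2:5][N:2]=[CH:7][CH2:4]1`. On path 2, C7-C9 and C5-C4 form: `[CH:7]#[N+:2][CH2-:5].COC(=O)[C:9](CO)=[CH2:4]>>COC(=O)[C@@:9]1(CO)[CH:7]=[N:2][CH2:5][CH2:4]1`. On either path the C4-C9 double bond drops to a single bond, and the N2-C7 triple bond drops to a double bond. Each product is a five-membered ring with one nitrogen in it. The ring neighbours of C9 are C4 and C5 on path 1, and C4 and C7 on path 2.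

Three things are open. How far have the forming bonds come at each transition state? How high is each barrier? And what sets the two transition states apart?

A word on terms comes in here: bond orders are Wiberg bond orders in the IAO basis and charges are IAO charges, at B3LYP-D3(BJ)/def2-SVP.

Take path 1, whose transition state has the ester carbonyl group s-trans to the C4-C9 double bond. On average the two forming bonds stand at 20% of their change in bond order at the transition state of path 1. Across the new C7-C4 bond the optimised structure has -0.10 e on C7 and -0.24 e on C4. Across the new C5-C9 bond it has -0.22 e on C5 and -0.12 e on C9.

Path 2 also has the ester carbonyl group s-trans to the C4-C9 double bond at its transition state. On average the two forming bonds stand at 20% of their change in bond order at the transition state of path 2. Across the new C7-C9 bond stand -0.08 e on C7 and -0.07 e on C9. Across the new C5-C4 bond stand -0.24 e on C5 and -0.29 e on C4.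

Now we can turn to energies. What follows is electronic energy at ωB97M-V/def2-TZVP on geometries from B3LYP-D3(BJ)/def2-SVP in the gas phase wherever nothing else is named, with each barrier counted from the separated molecules.

How high is each barrier, then? Going from path 2 to path 1 lowers the barrier in electronic energy above the separated molecules at ωB97M-V/def2-TZVP//B3LYP-D3(BJ)/def2-SVP in the gas phase by 1.4 kcal/mol, from 1.0 kcal/mol to -0.4 kcal/mol. Path 1 is favoured over path 2, of the paths computed.

What sets the two transition states apart? Take it one question at a time. Where on the reaction path do they stand? The transition state is early in both paths. How far have the forming bonds come, side by side? The mean share of their change in bond order that the two forming bonds have made at the transition state of path 2, 20%, and that at the transition state of path 1, 20%, are about the same. How evenly do the two forming bonds move on each path? The synchronicity at the transition state of path 2, 0.78, is larger than that at the transition state of path 1, 0.65.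

And the two products? The reaction energy in electronic energy between the separate, relaxed molecules of the two sides at ωB97M-V/def2-TZVP//B3LYP-D3(BJ)/def2-SVP in the gas phase on path 2, -75.9 kcal/mol, is higher than that on path 1, -77.8 kcal/mol.

And the barriers from the geometry optimisation itself? The barrier in electronic energy above the separated molecules at B3LYP-D3(BJ)/def2-SVP in the gas phase on path 2, -3.1 kcal/mol, is higher than that on path 1, -5.6 kcal/mol.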